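Exam question: how high is the barrier of the step below, and how far does that number differ from level to level on the same structures?

The ring in which the bonds change can be read from the labelled reaction, `FC(F)(F)[C:2]#[N+:4][O-:7].CCO[C:1]#[CH:9]>>CCO[c:1]1[c:2](C(F)(F)F)[n:4][o:7][cH:9]1`: at the saddle point the reacting atoms C2, N4, O7, C9 and C1 form a ring of five atoms. The step drawn here, read from left to right, is a 1,3-dipolar cycloaddition of a nitrile oxide to an alkyne. In the first reactant the trifluoromethyl group stands on C2, and C2 is triply bonded to N4. N4 carries the positive formal charge and is joined to O7, which carries the negative one. In the second reactant the ethoxy group stands on C1, and C1 is triply bonded to C9, which carries a hydrogen. Two bonds must form, C2-C1 and O7-C9, and they close the ring of the product. C2-N4 and C1-C9, each a triple bond on the left, are ring bonds on the right.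

The drawing leaves three questions open. How high does the saddle point lie above the two separated molecules? How far below them does the product lie? And how far does each number differ when the level changes and the structures stay fixed?

The saddle point and the minima on both sides were optimised at B3LYP-D3(BJ)/def2-SVP in the gas phase, and every other level in this answer is a single point on those structures. Unless something else is named, barriers are counted from the separated molecules and given in electronic energy, in the gas phase, at B3LYP-D3(BJ)/def2-SVP. For the climb to the saddle point the calculation gives a 9.8 kcal/mol barrier at B3LYP-D3(BJ)/def2-SVP in the gas phase, in electronic energy, above the separated molecules. Between the two sides of the reaction it finds a -88.3 kcal/mol reaction energy at B3LYP-D3(BJ)/def2-SVP in the gas phase, in electronic energy, between the separate, relaxed molecules of the two sides.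

What do the numbers read when the basis set alone is exchanged? This single point yields a 7.7 kcal/mol barrier at B3LYP-D3(BJ)/6-31G(d)//B3LYP-D3(BJ)/def2-SVP in the gas phase, in electronic energy, above the separated molecules. For the two sides it has a -92.8 kcal/mol reaction energy at B3LYP-D3(BJ)/6-31G(d)//B3LYP-D3(BJ)/def2-SVP in the gas phase, in electronic energy, between the separate, relaxed molecules of the two sides. In electronic energy in the gas phase, the change from B3LYP-D3(BJ)/def2-SVP to B3LYP-D3(BJ)/6-31G(d)//B3LYP-D3(BJ)/def2-SVP lowers the barrier, counted from the separated molecules, by 2.1 kcal/mol.

The remaining three levels differ from the geometry's own level in functional and in basis set alike. What does each of them give? The next single point yields a 14.6 kcal/mol barrier at M06-2X/6-311+G(d,p)//B3LYP-D3(BJ)/def2-SVP in the gas phase, in electronic energy, above the separated molecules. Its value for the two sides is a -89.8 kcal/mol reaction energy at M06-2X/6-311+G(d,p)//B3LYP-D3(BJ)/def2-SVP in the gas phase, in electronic energy, between the separate, relaxed molecules of the two sides. In electronic energy in the gas phase, the change from B3LYP-D3(BJ)/def2-SVP to M06-2X/6-311+G(d,p)//B3LYP-D3(BJ)/def2-SVP raises the barrier, counted from the separated molecules, by 4.8 kcal/mol.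

The last two levels share one basis set. The first of them gives a 12.5 kcal/mol barrier at PBE0-D3(BJ)/def2-TZVP//B3LYP-D3(BJ)/def2-SVP in the gas phase, in electronic energy, above the separated molecules. Its value for the two sides is a -91.7 kcal/mol reaction energy at PBE0-D3(BJ)/def2-TZVP//B3LYP-D3(BJ)/def2-SVP in the gas phase, in electronic energy, between the separate, relaxed molecules of the two sides. In electronic energy in the gas phase, the change from B3LYP-D3(BJ)/def2-SVP to PBE0-D3(BJ)/def2-TZVP//B3LYP-D3(BJ)/def2-SVP raises the barrier, counted from the separated molecules, by 2.7 kcal/mol. The final single point gives a 16.6 kcal/mol barrier at ωB97X-D/def2-TZVP//B3LYP-D3(BJ)/def2-SVP in the gas phase, in electronic energy, above the separated molecules. Its value for the two sides is a -88.7 kcal/mol reaction energy at ωB97X-D/def2-TZVP//B3LYP-D3(BJ)/def2-SVP in the gas phase, in electronic energy, between the separate, relaxed molecules of the two sides. In electronic energy in the gas phase, the change from B3LYP-D3(BJ)/def2-SVP to ωB97X-D/def2-TZVP//B3LYP-D3(BJ)/def2-SVP raises the barrier, counted from the separated molecules, by 6.8 kcal/mol.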